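`Clc1cc(Cl)c[n:9]c1.C[C:4]1(C(F)(F)F)[O:2][O:7]1`

What is the barrier of this oxidation, and how does the quoted number depend on the kind of energy and on the point from which it is counted?

The ring nitrogen N9 carries no substituent, its two neighbouring ring carbons bear hydrogen, and a chlorine atom sits one carbon further along on each side. The oxidant is a three-membered ring of one carbon and two oxygens. Its carbon, C4, bears a methyl group and a trifluoromethyl group, and O2 is bonded to both C4 and O7. The step as drawn is `Clc1cc(Cl)c[n:9]c1.C[C:4]1(C(F)(F)F)[O:2][O:7]1>>Clc1cc(Cl)c[n+:9]([O-:2])c1.C[C:4](C(F)(F)F)=[O:7]`. The step drawn here, read from left to right, is an oxidation of a pyridine at nitrogen to its N-oxide by a dioxirane. Here N9-O2 forms, while O2-O7 and O2-C4 break. O7 stays on C4, and O7-C4 rises to a double bond.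

How high is the saddle point between these two ends? Energies are given in electronic energy at ωB97M-V/def2-TZVP//B3LYP-D3(BJ)/def2-SVP in the gas phase and a barrier is counted from the separated molecules, unless something else is named. On this basis the calculation places the step at a 16.6 kcal/mol barrier at ωB97M-V/def2-TZVP//B3LYP-D3(BJ)/def2-SVP in the gas phase, in electronic energy, above the separated molecules. The next term is zero-point energy, which brings a 16.6 kcal/mol barrier at ωB97M-V/def2-TZVP//B3LYP-D3(BJ)/def2-SVP in the gas phase, in electronic energy with zero-point energy, above the separated molecules. At B3LYP-D3(BJ)/def2-SVP in the gas phase, electronic energy with zero-point energy in place of electronic energy moves the barrier, counted from the separated molecules, by 0.0 kcal/mol: the two values count as about the same.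

The enthalpy of activation is the heat content of the transition state minus that of the starting molecules at constant pressure. For this step the enthalpy count comes to a 16.7 kcal/mol barrier at ωB97M-V/def2-TZVP//B3LYP-D3(BJ)/def2-SVP in the gas phase, in enthalpy, above the separated molecules. At B3LYP-D3(BJ)/def2-SVP in the gas phase, enthalpy in place of electronic energy moves the barrier, counted from the separated molecules, by 0.1 kcal/mol: the two values count as about the same.

What does free energy do to the picture? The harmonic treatment yields a 28.5 kcal/mol barrier at ωB97M-V/def2-TZVP//B3LYP-D3(BJ)/def2-SVP in the gas phase, in free energy (harmonic, 1 atm), above the separated molecules. At B3LYP-D3(BJ)/def2-SVP in the gas phase, free energy (harmonic, 1 atm) in place of electronic energy raises the barrier, counted from the separated molecules, by 11.9 kcal/mol. A separate treatment of the low modes yields a 29.8 kcal/mol barrier at ωB97M-V/def2-TZVP//B3LYP-D3(BJ)/def2-SVP in the gas phase, in free energy (low modes after Grimme, 1 atm), above the separated molecules. The standard state is the remaining choice. With harmonic modes, the alternative standard state gives a 26.6 kcal/mol barrier at ωB97M-V/def2-TZVP//B3LYP-D3(BJ)/def2-SVP in the gas phase, in free energy (harmonic, 1 M), above the separated molecules. With the low modes treated separately, it gives a 27.9 kcal/mol barrier at ωB97M-V/def2-TZVP//B3LYP-D3(BJ)/def2-SVP in the gas phase, in free energy (low modes after Grimme, 1 M), above the separated molecules.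

From where is the barrier counted? Counted from the complex, the electronic climb is a 21.5 kcal/mol barrier at ωB97M-V/def2-TZVP//B3LYP-D3(BJ)/def2-SVP in the gas phase, in electronic energy, above the complex of the two partners. The free-energy count with the treated low modes and the same standard state as before is a 22.3 kcal/mol barrier at ωB97M-V/def2-TZVP//B3LYP-D3(BJ)/def2-SVP in the gas phase, in free energy (low modes after Grimme, 1 M), above the complex of the two partners.

How far apart do the two zeros lie at the level of the geometry? Counted from the complex of the two partners the barrier in electronic energy at B3LYP-D3(BJ)/def2-SVP in the gas phase is 7.5 kcal/mol higher than counted from the separated molecules. One caution: in a basis of this size each partner borrows the other's basis functions once the two are close, which lowers the complex and the transition state by a few kcal/mol against the separated molecules (basis-set superposition).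

Where does the step lead? The path has a -30.4 kcal/mol reaction energy at ωB97M-V/def2-TZVP//B3LYP-D3(BJ)/def2-SVP in the gas phase, in electronic energy, between the minima at the two ends of the path. The geometry level gives a -36.2 kcal/mol reaction energy at B3LYP-D3(BJ)/def2-SVP in the gas phase, in electronic energy, between the minima at the two ends of the path.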